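`C1CCC(/[CH:8]=[CH:7]/[O:9][CH2:2][C:6]#[CH:4])C1>>C1CCC([C@H:8]([CH:4]=[C:6]=[CH2:2])[CH:7]=[O:9])C1`

`CCOC(=O)/[CH:8]=[CH:7]/[O:9][CH2:2][C:6]#[CH:4]>>CCOC(=O)[C@H:8]([CH:4]=[C:6]=[CH2:2])[CH:7]=[O:9]`

The two reactions shown share their class: either one, taken from left to right as drawn, is a propargyl Claisen-type [3,3]-sigmatropic rearrangement to an allene.

The cyclopentyl member and the ethoxycarbonyl member contain the same labelled atoms, C8, C7, O9, C2, C6 and C4, and the same changes of bond among them. On the left-hand side of each reaction stands an ether: O9 links the alkene carbon C7 to the methylene carbon C2, C8 is the other alkene carbon, and C2 carries the alkyne, with C4 at its terminus. On the right-hand side stands an aldehyde, with C7 as its carbonyl carbon and O9 as its oxygen; C8 is a saturated carbon bearing one hydrogen, that aldehyde group and an allene of C4, C6 and C2, with C2 as the methylene end. C8-C4 is a new bond, and O9-C2 is lost. C7-O9 rises to a double bond, as does C2-C6; C8-C7 drops to a single bond; the triple bond C6-C4 is drawn double on the right-hand side. The one changed group is the group on C8: a cyclopentyl ring in the cyclopentyl member, an ethoxycarbonyl group, joined through its carbonyl carbon, in the ethoxycarbonyl member. On each side it sits directly on C8, an atom whose bonds change.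

Which member has the lower, that is the more negative, reaction energy is said only for differences above 1.0 kcal/mol; one definition serves both members: right-hand side less left-hand side, taken between the reactant and the product, each at its lowest located minimum; the four reaction energies are electronic energies, computed for the gas phase; the structures of reactants and products were optimised once, at B3LYP-D3(BJ)/def2-SVP, and both levels use them. Taken at M06-2X/def2-TZVP, the reaction energy is -20.5 kcal/mol in the cyclopentyl member's case and -12.4 kcal/mol in the ethoxycarbonyl member's; the two differ by 8.1 kcal/mol, with the cyclopentyl member the lower. The cyclopentyl member has a reaction energy of -23.7 kcal/mol at ωB97M-V/def2-TZVP, the ethoxycarbonyl member one of -15.7 kcal/mol; the cyclopentyl member's reaction energy is the lower of the two, by 8.0 kcal/mol. Run the ethoxycarbonyl member's reaction forwards and the cyclopentyl member's backwards, on paper: the energy of that exchange is the ethoxycarbonyl member's reaction energy less the cyclopentyl member's. The cyclopentyl member's reaction energy shifts by -3.2 kcal/mol between M06-2X/def2-TZVP and ωB97M-V/def2-TZVP; the ethoxycarbonyl member's shifts by -3.3 kcal/mol; the difference reads +8.1 kcal/mol at M06-2X/def2-TZVP and +8.0 kcal/mol at ωB97M-V/def2-TZVP and so changes by 0.1 kcal/mol. From 54 reactions of this class 79 pairs were formed and counted: the median shift of a reaction energy is 3.3 kcal/mol in size, the median change of a difference 0.3 kcal/mol; eight in ten differences change by 0.5 kcal/mol or less; a lower member is named at M06-2X/def2-TZVP in 70 pairs; at ωB97M-V/def2-TZVP that member stays lower in 69, gives way in none, and the call is too close in 1; that count includes this pair. For a pair of the class that was not counted, the difference at M06-2X/def2-TZVP serves as the estimate at ωB97M-V/def2-TZVP, to within 0.5 kcal/mol eight times out of ten; of the 70 ranked pairs the ranking survives in 69; the 0.3 kcal/mol of a difference compares with 3.3 kcal/mol for a reaction energy on its own: at least double; whether either level is right in itself, these counts do not say. Carried over unchanged, this pair's difference would be off by 0.1 kcal/mol, within the 0.5 kcal/mol allowed; the ranking is the same both times: the cyclopentyl member lies lower at M06-2X/def2-TZVP and at ωB97M-V/def2-TZVP.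

How often such an estimate holds was counted on some computed cases of the class; for further cases it may hold less often.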